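The forecaster could see the two structures and the bonds that change, and it could see the level and the medium. Every number of the calculation lay out of its sight. The step as drawn is `C/[CH:7]=[N:9]\[C:1](N)(O)[OH:3]>>C[CH:7](/[N:9]=[C:1](\N)O)[OH:3]`.

What happens on paper? C1 bears N9, an amino group, a hydroxyl group and the hydroxyl oxygen O3, while C7 carries a methyl group and is double-bonded to N9. O3 moves from C1 to C7: C7-O3 forms and C1-O3 breaks. C7-N9 drops to a single bond and C1-N9 rises to a double bond.

What should such a shift cost? The forecaster pictured C7, N9, C1 and O3 in a four-membered cycle. It reasoned that a four-centre shift would normally be costly. It expected the amino group, the second hydroxyl group and N9 to feed their lone pairs into C1 as O3 departed. It thought the breaking bond would take on a strongly heterolytic character. It expected the imine carbon C7 to accept the incoming oxygen readily. The forecaster concluded that these effects would soften the penalty. It guessed a single figure for the barrier.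

What should the transition state look like? The forecaster expected C1-O3 to be stretched and the forming C7-O3 to be a touch longer. It judged that the bond orders should be roughly symmetric, and that the transition state would be central.

Does anything lie between the two ends of the path? The path has a single stage.

How high is the step? Barriers are counted from the minimum at the reactant end of the path; unless something else is named they are given in electronic energy, in the gas phase, at ωB97M-V/def2-TZVP//B3LYP-D3(BJ)/def2-SVP. The step comes with a reaction energy of -6.3 kcal/mol in electronic energy between the minima at the two ends of the path at ωB97M-V/def2-TZVP//B3LYP-D3(BJ)/def2-SVP in the gas phase. The climb comes out as a barrier of 60.0 kcal/mol in electronic energy above the minimum at the reactant end of the path at ωB97M-V/def2-TZVP//B3LYP-D3(BJ)/def2-SVP in the gas phase. The blind forecast of 38.0 kcal/mol for the barrier in electronic energy above the minimum at the reactant end of the path at ωB97M-V/def2-TZVP//B3LYP-D3(BJ)/def2-SVP in the gas phase lies 22.0 kcal/mol under the calculated value.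

What of the bond that breaks? It opens the path with C1-O3 measuring 1.41 Å at the reactant end of the path. The optimised saddle point has C1-O3 measuring 1.98 Å at the transition state. The forecast of 1.95 Å for C1-O3 is 0.03 Å shorter than the calculated value and counts as a hit.

And the bond that forms? The finished bond has C7-O3 measuring 1.44 Å at the product end of the path. The saddle point of the calculation has C7-O3 measuring 2.03 Å at the transition state. The forecast of 2.05 Å for C7-O3 is 0.02 Å longer than the calculated value and counts as a hit.

What do the atoms of the moving group and its two carbons carry? The charges are IAO charges and the bond orders are of Wiberg's kind, in the IAO basis, at B3LYP-D3(BJ)/def2-SVP. The oxygen comes first, with -0.55 e on O3 at the reactant end of the path, then -0.70 e on O3 at the transition state. The receiving carbon has 0.08 e on C7 at the reactant end of the path, then 0.19 e on C7 at the transition state. The carbon that O3 leaves has 0.57 e on C1 at the reactant end of the path, then 0.55 e on C1 at the transition state.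

What bonding remains at the saddle point? The two links to the oxygen show a C7-O3 bond order of 0.38 and a C1-O3 bond order of 0.38. The two links to the nitrogen show a C7-N9 bond order of 1.47 and a C1-N9 bond order of 1.20.

Where, then, does the saddle point stand on the path? C7-O3 stands at 41% of its change in bond order, while C1-O3 stands at 60% of its change in bond order. On average the two forming and breaking bonds stand at 51% of their change in bond order, and the calculation has a synchronicity of 0.82 at the transition state. The blind forecast that the transition state would be central holds: the transition state is central.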